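`N[C:8]1([OH:7])C[CH:2]1O.C[CH:3]=[O:4]`

At the saddle point of this step the reacting atoms form a ring of six atoms: H7, O7, C8, C2, C3 and O4. The reactants are `N[C:8]1([OH:7])C[CH:2]1O`, a three-membered carbon ring that carries an amino group and a hydroxyl group on C8 and a second hydroxyl group on C2, and the aldehyde `C[CH:3]=[O:4]`. C2-C8 breaks, so the three-membered ring opens. O7-H7 breaks too. C2-C3 forms and joins the two molecules, and O4-H7 forms, which places H7 on O4. C8-O7 rises to a double bond, and C3-O4 drops to a single bond. The product `C[CH:3]([OH:4])[CH:2](O)C[C:8](N)=[O:7]` is an open chain with an amide group at C8 and hydroxyl groups on C2 and C3. The saddle point and the minima on both sides were optimised at B3LYP-D3(BJ)/def2-SVP; every other level here is a single point on those geometries. How high does the saddle point lie at the level of the geometry, and what do the other levels give for this step? Unless something else is named, an energy here is an electronic energy at B3LYP-D3(BJ)/def2-SVP in the gas phase, and a barrier is counted from the separated molecules. For the step at hand, the calculation yields a barrier of 11.8 kcal/mol in electronic energy above the separated molecules at B3LYP-D3(BJ)/def2-SVP in the gas phase. What does the barrier come to at B3LYP/def2-SVP, where the dispersion term is absent? Single points on those geometries yield a barrier of 18.7 kcal/mol in electronic energy above the separated molecules at B3LYP/def2-SVP//B3LYP-D3(BJ)/def2-SVP in the gas phase. At B3LYP-D3(BJ)/def2-SVP, in electronic energy, the D3(BJ) dispersion term lowers the barrier, counted from the separated molecules, by 6.9 kcal/mol. What barrier does ωB97M-V/def2-TZVP assign to this saddle point? Single points on the same geometries return a barrier of 21.6 kcal/mol in electronic energy above the separated molecules at ωB97M-V/def2-TZVP//B3LYP-D3(BJ)/def2-SVP in the gas phase. Set against B3LYP-D3(BJ)/def2-SVP, ωB97M-V/def2-TZVP//B3LYP-D3(BJ)/def2-SVP raises the barrier, counted from the separated molecules, by 9.8 kcal/mol, both in electronic energy in the gas phase.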